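`C[Si](C)(C)C[C:1]1=[CH:7][O:5][C@@H:9]1C`

The bonds to be made and broken, O5-C9, C1-C9, O5-C7 and C7-C1, carry their labels in `C[Si](C)(C)C[C:1]1=[CH:7][O:5][C@@H:9]1C>>C[Si](C)(C)C/[C:1](=[CH:9]\C)[CH:7]=[O:5]`. The step drawn here, read from left to right, is a four-electron ring opening of a 2H-oxete. The reactant is a four-membered ring of C1, C7, O5 and C9, with a drawn double bond between C1 and C7. C1 bears a trimethylsilylmethyl group and no hydrogen. C7 carries one hydrogen and is bonded to the ring oxygen O5. C9 is a stereocentre that carries one hydrogen and a methyl group. The single bond O5-C9 breaks, and the ring opens to an open-chain aldehyde. O5-C7 rises to a double bond, which makes C7 the aldehyde carbon and O5 its carbonyl oxygen. C7-C1 drops to a single bond. C1-C9 rises to a double bond, and C9, the stereocentre of the reactant, is an alkene carbon in the product. In the product the methyl group on C9 stands cis to the trimethylsilylmethyl group on C1 and trans to C7. Each barrier stands above the reactant at its lowest located minimum; the barriers told here are electronic energies, all at B3LYP-D3(BJ)/def2-SVP; every structure stays as optimised in the gas phase; a solvent model changes the energy alone. For this step the calculation gives a barrier of 25.0 kcal/mol in the gas phase and of 24.4 kcal/mol in a conductor-like polarizable continuum model of toluene, and the shift is -0.6 kcal/mol. In the class as counted, 318 steps, a median shift of -0.9 kcal/mol is found, and a span of -1.3 kcal/mol to -0.4 kcal/mol for eight of ten; this step belongs to those counted and lies within that span. Where a further step of this class comes in, its barrier in the gas phase less 0.9 kcal/mol stands for the one in the conductor-like model of toluene, the margin being 0.5 kcal/mol, the farthest that the span runs from its median; such a margin leaves the continuum model's own error aside; at 0.5 kcal/mol the margin is over half of the median's 0.9 kcal/mol: the rule says which way the barrier shifts rather than how far. For the step at hand, 25.0 kcal/mol less 0.9 kcal/mol gives 24.1 kcal/mol; in the conductor-like model of toluene the calculation finds 24.4 kcal/mol, and that leaves 0.3 kcal/mol, inside the margin; with nothing taken off the gap would be 0.6 kcal/mol.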